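`C[C:1]1(C)[C:7](=O)[CH:5]=[C:2]1CC#N`

Two methyl groups sit on C1, a cyanomethyl group sits on C2, C5 bears a single hydrogen, and C7 is a carbonyl carbon. C1 is bonded to C2 and to C7, and C5 stands between C2 and C7, with a double bond joining C5 to C2. The reactant holds a four-membered ring, and the cyano group lies outside that ring at the end of its methylene link. The step as drawn is `C[C:1]1(C)[C:7](=O)[CH:5]=[C:2]1CC#N>>C[C:1](C)=[C:2](CC#N)[CH:5]=[C:7]=O`.

Which bonds change? C7-C1 breaks. C7-C5 rises to a double bond, C2-C1 rises to a double bond, and C5-C2 drops to a single bond. The oxygen stays on C7, which ends up doubly bonded on both sides. In the drawn product no ring remains: a chain runs from C1 through C2 and C5 to C7. The two methyl groups stay on C1 and the cyanomethyl group stays on C2. The step drawn here, read from left to right, is an electrocyclic ring opening of a cyclobutenone to a vinylketene.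

What should one expect from these structures alone? The forecaster reasoned that the opening would be a concerted pericyclic process with no intermediate. It expected a single transition state on the path. The forecaster thought that a ketene would be less favourable than a cyclic carbonyl. It reasoned that the opening would therefore need a push. It expected the two methyl groups on C1 to trim that cost somewhat. It also expected them to favour the new alkene. The carbonyl oxygen should help by accepting electron density. The cyanomethyl group on C2 should have a small effect. The forecaster judged that this balance would fix the height of the barrier. The forecaster assumed that the energy change would be small at most. It concluded that neither end would dominate, and that the transition state should be central. It pictured the ketene and the new alkene as only part formed at that point.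

On what footing do the calculated values stand? Energies are given in electronic energy at B3LYP-D3(BJ)/def2-SVP in the gas phase, unless something else is named, and a barrier is counted from the minimum at the reactant end of the path. Bond orders are Wiberg bond orders in the IAO basis and charges are IAO charges.

How many stages does the path run through? The blind forecast that the path would run in one stage holds: the path has a single stage.

What is there to look at on the way up? The bond that breaks, C7-C1, is the one to follow on the climb. At 23% of the stretch of the path in which the bonds change the electronic energy at B3LYP-D3(BJ)/def2-SVP in the gas phase is 20.2 kcal/mol above the minimum at the reactant end of the path, with C7-C1 at 1.83 Å (bond order 0.72).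

How high is the top of the climb? The calculation finds a 28.2 kcal/mol barrier in electronic energy above the minimum at the reactant end of the path at B3LYP-D3(BJ)/def2-SVP in the gas phase, with a 31.9 kcal/mol barrier in electronic energy above the minimum at the reactant end of the path at ωB97M-V/def2-TZVP//B3LYP-D3(BJ)/def2-SVP in the gas phase beside it. For the height, the blind forecast of 29.0 kcal/mol for the barrier in electronic energy above the minimum at the reactant end of the path at B3LYP-D3(BJ)/def2-SVP in the gas phase lies 0.8 kcal/mol over the calculated value and counts as a hit.

Where on the stretch does that saddle point stand? The transition state lies at 51% of the stretch of the path in which the bonds change. The blind forecast that the transition state would be central holds: judged by how far the bond changes have come, the transition state is central.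

What does the breaking bond look like at this place? The look now goes back to C7-C1. At 51% of the stretch of the path in which the bonds change the electronic energy at B3LYP-D3(BJ)/def2-SVP in the gas phase is 28.2 kcal/mol above the minimum at the reactant end of the path, with C7-C1 at 2.12 Å (bond order 0.39).

The point at 51% of that stretch is not the path's end: its energy stands 29.3 kcal/mol above the minimum at the product end of the path. The step comes out with a -1.1 kcal/mol reaction energy in electronic energy between the minima at the two ends of the path at B3LYP-D3(BJ)/def2-SVP in the gas phase.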